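Exam question: trace the step below along its reaction path, from the reactant end to the product end, and state how high its barrier is and where its transition state lies.

Answer: at the reactant end of the path the atoms stand as in the left-hand structure of this scheme: `N#CC/[C:1]([CH2:7]C#N)=[O+:3]/[O-:4]>>N#CC/[C:1](=[CH:7]\C#N)[O:3][OH:4]`. On the left, C1 is double-bonded to O3 and O3 is bonded to O4. O3 carries the positive formal charge and O4 the negative one. C1 has no hydrogen of its own, but it bears two methylene groups, and each of these carries a cyano group. C7 is the carbon of one such methylene group, and H7 is one of its two hydrogens. On the right, the former H7 is bonded to O4, C7 is double-bonded to C1, and C7 keeps one hydrogen and its cyano group. The other methylene group on C1 is drawn alike on both sides. C1 keeps O3 as a singly bonded neighbour, O3 keeps O4, and the right-hand structure has no formal charges. Reading the two sides against each other gives the bonds that must change. H7-O4 forms and H7-C7 breaks. C7-C1 rises to a double bond and C1-O3 drops to a single bond. As drawn, from left to right, this step is a 1,4-shift of a hydrogen from the syn alkyl group of a carbonyl oxide to its end oxygen.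

Two conventions apply to the numbers. What follows is electronic energy at B3LYP-D3(BJ)/def2-SVP in the gas phase wherever nothing else is named, with each barrier counted from the minimum at the reactant end of the path. The bond orders are of Wiberg's kind, in the IAO basis.

Look at H7 between C7 and O4: at 5% of the stretch of the path in which the bonds change the electronic energy at B3LYP-D3(BJ)/def2-SVP in the gas phase is 3.8 kcal/mol above the minimum at the reactant end of the path, with H7-O4 at 1.87 Å (bond order 0.08), H7-C7 at 1.12 Å (0.81).

How high is the barrier that H7 has to pass on its way from C7 to O4? The climb comes out as an 11.1 kcal/mol barrier in electronic energy above the minimum at the reactant end of the path at B3LYP-D3(BJ)/def2-SVP in the gas phase, and next to it stands an 11.5 kcal/mol barrier in electronic energy above the minimum at the reactant end of the path at ωB97M-V/def2-TZVP//B3LYP-D3(BJ)/def2-SVP in the gas phase.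

Where on the path does this transition state lie? The transition state lies at 36% of the stretch of the path in which the bonds change.

What do H7-O4 and H7-C7 look like there? At 36% of the stretch of the path in which the bonds change the electronic energy at B3LYP-D3(BJ)/def2-SVP in the gas phase is 11.1 kcal/mol above the minimum at the reactant end of the path, with H7-O4 at 1.39 Å (bond order 0.35), H7-C7 at 1.32 Å (0.51).

And how does the transition state rank between the two ends of the path? Judged by how far the bond changes have come, the transition state is central. The path has a single stage.

Turn now to O4, the atom that holds H7 on the right-hand side of the scheme, and to C7, the atom that gives it up: at 77% of the stretch of the path in which the bonds change the electronic energy at B3LYP-D3(BJ)/def2-SVP in the gas phase is 8.6 kcal/mol below the minimum at the reactant end of the path, with H7-O4 at 0.99 Å (bond order 0.76), H7-C7 at 1.80 Å (0.08).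

At 77% of that stretch the path is not yet at its end: the energy there lies 18.6 kcal/mol above the minimum at the product end of the path. The step as a whole has a reaction energy in electronic energy between the minima at the two ends of the path at B3LYP-D3(BJ)/def2-SVP in the gas phase that comes to -27.2 kcal/mol.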